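The bonds to be made and broken are read off the labelled drawing: `CCC(=O)[N-:3][N+:9](C)=[CH2:7].C[C:6]#[C:5]C=O>>CCC(=O)[N:3]1[N:9](C)[CH2:7][C:6](C)=[C:5]1C=O`. The left-hand molecule is a neutral three-atom chain carrying two formal charges. N3 bears the negative charge and a propanoyl group, whose carbonyl carbon is bonded straight to N3. N9, next to it, bears the positive charge and a methyl group, and it is double-bonded to C7, a bare methylene end. The second molecule is a four-carbon aldehyde built on a carbon-carbon triple bond between C5 and C6: C5 bears the formyl group and C6 bears a methyl group. C7-C6 forms at one end of that triple bond and N3-C5 forms at the other. C7-N9 drops to a single bond, C6-C5 drops to a double bond, and no bond breaks outright. The product has a new five-membered ring made of two nitrogens and three carbons, and both formal charges are gone. C7 now bears C6 as a ring methylene, and C5 now bears N3 beside its formyl group.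

Of this reaction's class 30 reactions are computed by us and summarised on a card (the numbers of one class's reactions, counted together); each is, as drawn, a 1,3-dipolar cycloaddition of an azomethine imine to an alkyne; these reactions all pair an azomethine imine with ethyne or a disubstituted alkyne. Electronic energies throughout, at ωB97M-V/def2-TZVP//B3LYP-D3(BJ)/def2-SVP in the gas phase; barriers are measured from the separated molecules. From 8.5 kcal/mol to 13.8 kcal/mol run the middle eight tenths of the card's barriers; the median of all is 11.4 kcal/mol. With each member left out in turn, the median of the others misses its barrier by 1.9 kcal/mol on the mean and comes within two kcal/mol for 53% of them. Left out in its turn, this reaction is given 11.3 kcal/mol. Computed, this reaction's barrier comes to 11.5 kcal/mol. This reaction's barrier falls inside the span of eight of ten of the card's barriers. The estimate is 0.2 kcal/mol too low; this miss is smaller than the card's mean error, 1.9 kcal/mol. At the saddle point, in eight of ten of the card's reactions C7-C6 measures between 2.11 Å and 2.28 Å; the card's estimate is 2.17 Å, the calculated length 2.07 Å; in eight of ten of the card's reactions N3-C5 measures between 2.30 Å and 2.55 Å; the card's estimate is 2.39 Å, the calculated length 2.55 Å.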